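Which bonds have to be made and which have to be broken in `[BH3-:9][NH3+:1].CC[N:8]=[C:4](C)C>>[BH2:9][NH2:1].CC[NH:8][CH:4](C)C`? As drawn, from left to right, this step is a transfer of two hydrogens from an amine borane to an imine. Read the labels and you have your list. H1-N8 forms and H9-C4 forms. H1-N1 breaks and B9-H9 breaks. C4-N8 drops to a single bond.

What is each molecule? The amine borane `[BH3-:9][NH3+:1]` has boron B9 joined to nitrogen N1, with three hydrogens on each of these two atoms. It is drawn with a formal negative charge on B9 and a formal positive charge on N1. Out of those six hydrogens, you need to keep your eye on two: H1 on N1 and H9 on B9.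

The imine `CC[N:8]=[C:4](C)C` is the other partner. What sits at its reacting atoms? N8 bears an ethyl group and is doubly bonded to C4, and C4 bears two methyl groups. Neither N8 nor C4 carries a hydrogen as drawn, and the imine has no formal charge.

Where does each hydrogen end up? Take them in turn. H1 starts on nitrogen N1 and ends on nitrogen N8. H9 starts on boron B9 and ends on carbon C4.

What is new in the products? In `[BH2:9][NH2:1]`, B9 and N1 each bear two hydrogens, and the formal charges are gone. In the amine `CC[NH:8][CH:4](C)C`, N8 now bears the former H1 beside its ethyl group, and C4 now bears the former H9 beside its two methyl groups.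

Gas phase, electronic energies, barriers from the separated molecules; the geometries come from B3LYP-D3(BJ)/def2-SVP. From B3LYP-D3(BJ)/def2-SVP to ωB97M-V/def2-TZVP this step's barrier goes from 3.6 kcal/mol to 11.0 kcal/mol: by +7.4 kcal/mol. Of its class 51 steps are computed alike: for them that move has a median of +7.1 kcal/mol, and eight of ten lie between +6.5 kcal/mol and +8.6 kcal/mol: this step lies inside that span. For a next step of this class computed alike: add the class's median to the barrier at B3LYP-D3(BJ)/def2-SVP and allow for 1.5 kcal/mol: in eight of ten or more of these steps the sum lay that near the barrier at ωB97M-V/def2-TZVP. For this step too the sum came within the allowance: 10.7 kcal/mol, 0.3 kcal/mol from its barrier at ωB97M-V/def2-TZVP; taken as it is, the barrier at B3LYP-D3(BJ)/def2-SVP misses that at ωB97M-V/def2-TZVP by 7.4 kcal/mol; this step is one of the 51 steps counted.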